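`CN(C)C(=O)[CH:9]=[N+:8]=[N-:4].C[C:1]#[C:2]CO`

The ring to keep in view has five atoms: C9, N8 and N4 of the diazo compound, C2 and C1 of the alkyne. Here is the reaction as drawn: `CN(C)C(=O)[CH:9]=[N+:8]=[N-:4].C[C:1]#[C:2]CO>>CN(C)C(=O)[C@H:9]1[N:8]=[N:4][C:2](CO)=[C:1]1C`. The step drawn here, read from left to right, is a 1,3-dipolar cycloaddition of a diazo compound to an alkyne.

Now the left side, atom by atom. C9 carries a hydrogen and the dimethylamide carbonyl group and is double-bonded to N8. N8 sits in the middle of the diazo unit with a formal plus charge, and N4 is the end nitrogen with a formal minus charge. On the alkyne, C1 carries a methyl group and C2 carries a hydroxymethyl group, and C1-C2 is a triple bond. Reading across the arrow, two bonds form, C9-C1 and N4-C2. So the methyl-bearing carbon ends up joined to C9 and the hydroxymethyl-bearing carbon to N4. C9-N8 drops to a single bond, and C1-C2 is drawn as a double bond on the right. The ring on the right runs C9, N8, N4, C2, C1 around, with no formal charges left, and C9 keeps its hydrogen and the dimethylamide carbonyl group as a stereocentre.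

Conventions for everything below. What follows is electronic energy at B3LYP-D3(BJ)/def2-SVP in the gas phase, with each barrier counted from the complex of the two partners, wherever nothing else is named. By bond order is meant the Wiberg bond order in the IAO basis. The path has a single stage.

Where does the transition state lie? 32% of the stretch of the path in which the bonds change lies before the transition state. Look at C9 and C1, and at N4 and C2, right at that point. 32% into the stretch of the path in which the bonds change, the electronic energy at B3LYP-D3(BJ)/def2-SVP in the gas phase stands at 25.9 kcal/mol above the complex of the two partners; C9-C1 is 2.22 Å long (bond order 0.31), N4-C2 is 2.30 Å long (0.26).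

How high is the barrier? The calculation gives a barrier of 25.9 kcal/mol in electronic energy above the complex of the two partners at B3LYP-D3(BJ)/def2-SVP in the gas phase. Next to it goes a barrier of 25.6 kcal/mol in electronic energy above the complex of the two partners at ωB97M-V/def2-TZVP//B3LYP-D3(BJ)/def2-SVP in the gas phase.

And how far have the two forming bonds come by bond order at that point? The two forming bonds have made 27% of their change in bond order at the transition state, on average: by that measure (under 40% early, over 60% late) it is early; where it lies on the way, in per cent of the stretch, is another measure.

For the closing part of the stretch, go back to C9-C1 and N4-C2. 97% into the stretch of the path in which the bonds change, the electronic energy at B3LYP-D3(BJ)/def2-SVP in the gas phase stands at 24.5 kcal/mol below the complex of the two partners; C9-C1 is 1.54 Å long (bond order 0.98), N4-C2 is 1.56 Å long (1.00). At 97% of that stretch the path is not yet at its end: the energy there lies 14.8 kcal/mol above the minimum at the product end of the path. In the calculation, the step has a reaction energy of -39.3 kcal/mol in electronic energy between the minima at the two ends of the path at B3LYP-D3(BJ)/def2-SVP in the gas phase.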